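How close does a forecast made from the drawn structures alone come to the calculated transition state of this step?

Let us go through it slowly. The forecaster could see the structures, the bonds that change, the level and the medium; it could see no number of the calculation. So begin where it began, with the step as drawn: `C/[N:1]=[N+:9](\C)[N-:4]C(=O)C(F)(F)F.CC[C:7]#[CH:3]>>CC[C:7]1=[CH:3][N:4](C(=O)C(F)(F)F)[N:9](C)[N:1]1C`.

As drawn, from left to right, this step is a 1,3-dipolar cycloaddition of an azimine to an alkyne.

Partner A is `C/[N:1]=[N+:9](\C)[N-:4]C(=O)C(F)(F)F`, which bears N1, N4 and N9, and partner B is `[CH:3]#[C:7]CC`, which bears C3 and C7.

Read the drawing atom by atom. N1 and N9 each bear a methyl group, and N4 bears the trifluoroacetyl group. C3 bears a hydrogen, and C7 bears the ethyl group. Two bonds form, N1-C7 and N4-C3, and they close a ring of five atoms. N1-N9, drawn double in partner A, drops to a single bond, and the triple bond between C3 and C7 is drawn double in the product.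

From here the forecaster reasoned about the two ends of partner A. It thought that the trifluoroacetyl end would meet C3 easily, since C3 carries only a hydrogen. It reasoned that N1 would have the harder contact, since its methyl group would have to reach the carbon with the ethyl group. N4-C3 should therefore be the shorter distance at the transition state, and N1-C7 should be the longer one. Both distances should stay beyond normal single-bond lengths. The forecaster concluded that the transition state would be central, neither very early nor very late. For the climb, the forecaster assumed an electronic cost for adding to an unactivated alkyne. It reasoned that a free-energy penalty for combining two molecules would come on top of that cost. Those two parts would give its figure for the barrier above the separated molecules.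

Now the calculation, and first the two bonds in the making. The optimised structure has N1-C7 measuring 2.16 Å at the transition state. The forecast of 2.35 Å for N1-C7 is 0.19 Å longer than the calculated value. Now the other terminus. There the saddle point has N4-C3 measuring 2.14 Å. The forecast of 2.15 Å for N4-C3 is 0.01 Å longer than the calculated value and counts as a hit. For scale, the calculation also has N1-C7 measuring 1.41 Å at the product end of the path and N4-C3 measuring 1.43 Å.

How far have the bonds come at the saddle point? Bond orders are Wiberg bond orders in the IAO basis and charges are IAO charges, at B3LYP-D3(BJ)/def2-SVP. The structure carries a bond order of 0.34 for N1-C7 at the transition state and a bond order of 0.31 for N4-C3. N1-C7 has made 30% of its change in bond order, and N4-C3 has made 31% of its change in bond order. Inside the partners the calculation shows a bond order of 1.34 for N1-N9, a bond order of 1.22 for N9-N4 and a bond order of 2.47 for C7-C3. The path runs in one stage, and along the path N4-C3 and N1-C7 change together. On average the two forming bonds stand at 31% of their change in bond order at the transition state, with a synchronicity of 0.99 at the transition state. The blind forecast that the transition state would be central does not hold: this is an early transition state.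

What does it cost to get there? The level is M06-2X/def2-TZVP//B3LYP-D3(BJ)/def2-SVP in the gas phase and the energies are given in free energy (harmonic, 1 atm), unless something else is named; a barrier is counted from the separated molecules. Begin with the partners apart. Between their frontier orbitals, the gap from the HOMO of partner B to the LUMO of partner A at B3LYP-D3(BJ)/def2-SVP, 5.0 eV, is smaller than the gap from the HOMO of partner A to the LUMO of partner B at B3LYP-D3(BJ)/def2-SVP, 8.0 eV. Bringing them into their transition-state shapes has its price: the electronic distortion energy of partner A at B3LYP-D3(BJ)/def2-SVP in the gas phase, 11.7 kcal/mol, is larger than that of partner B, 10.0 kcal/mol. Once they are so shaped, the calculation has an electronic interaction energy of -14.4 kcal/mol between the two distorted partners at the transition state at B3LYP-D3(BJ)/def2-SVP in the gas phase. Across the step from left to right stands a -40.6 kcal/mol reaction energy in free energy (harmonic, 1 atm) between the separate, relaxed molecules of the two sides at M06-2X/def2-TZVP//B3LYP-D3(BJ)/def2-SVP in the gas phase.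

Now the climb itself. In a first count the calculation has a barrier in electronic energy above the separated molecules at B3LYP-D3(BJ)/def2-SVP in the gas phase that comes to 7.2 kcal/mol. The question closes with a barrier in free energy (harmonic, 1 atm) above the separated molecules at M06-2X/def2-TZVP//B3LYP-D3(BJ)/def2-SVP in the gas phase that comes to 29.2 kcal/mol. The blind forecast of 26.0 kcal/mol for the barrier in free energy (harmonic, 1 atm) above the separated molecules at M06-2X/def2-TZVP//B3LYP-D3(BJ)/def2-SVP in the gas phase lies 3.2 kcal/mol under the calculated value.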